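Let us read the groups on the reacting atoms in `C[C:3](C)=[CH:9]F.Fc1cc(F)cc([C:1](=[O:7])[O:5][OH:4])c1>>C[C:3]1(C)[C@H:9](F)[O:4]1.Fc1cc(F)cc([C:1]([OH:7])=[O:5])c1`. On the alkene, C3 carries two methyl groups and no hydrogen, C9 carries a fluorine and a hydrogen, and a double bond joins C3 to C9. The other molecule is a peracid. There C1 sits on a benzene ring with two fluorines, has a double bond to O7 and a single bond to O5; O5 is bonded to O4, and O4 carries H4.

As drawn, from left to right, this step is an epoxidation of an alkene by a peracid (the Prilezhaev reaction).

The right-hand side tells us what has to change. One product has a three-membered ring, and the other is the carboxylic acid. As drawn, C3-O4 and C9-O4 form, and H4-O7 forms as well. O4-H4 and O4-O5 break. C3-C9 drops to a single bond, C1-O7 drops to a single bond, and O5-C1 rises to a double bond. So O4 is the oxygen that passes to the two alkene carbons, O5 stays on C1, and H4 passes from O4 to O7.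

We need two conventions for what comes now. The level here is B3LYP-D3(BJ)/def2-SVP in the gas phase and the kind of energy electronic energy, save where another is named; a barrier is measured from the complex of the two partners. By bond order is meant the Wiberg bond order in the IAO basis.

We keep our eyes on O4, on O7 and on H4. Once 3% of the stretch of the path in which the bonds change lies behind, the electronic energy at B3LYP-D3(BJ)/def2-SVP in the gas phase has come to 7.9 kcal/mol above the complex of the two partners; C3-O4 measures 2.46 Å (bond order 0.05), C9-O4 measures 2.40 Å (0.06), H4-O7 measures 1.73 Å (0.10), O4-H4 measures 0.99 Å (0.75), O4-O5 measures 1.50 Å (0.89).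

Where on the way of O4 from O5 to C3 and C9 does the transition state lie? 35% of the stretch of the path in which the bonds change lies before the transition state. For this passage of O4 the calculation gives a 14.9 kcal/mol barrier at B3LYP-D3(BJ)/def2-SVP in the gas phase, in electronic energy, above the complex of the two partners, and beside it stands a 24.2 kcal/mol barrier at ωB97M-V/def2-TZVP//B3LYP-D3(BJ)/def2-SVP in the gas phase, in electronic energy, above the complex of the two partners.

How far have the bonds at O4 come by then? Judged by how far the bond changes have come at the transition state, 25% on average (under 40% early, over 60% late), the transition state is early; the per cent of the stretch says where it lies on the way, which is another measure.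

Which of the bonds at O4 has come further there? At the transition state, O4-O5 is further along than O4-H4, and at the transition state, C9-O4 and C3-O4 are about equally far along.

Do the bonds at O4 and O7 change together or one after the other? Along the path O4-H4 lags behind O4-O5, and along the path H4-O7 and O4-H4 change together. At O4, O4-O5 reaches half of its change at 38% of the stretch of the path in which the bonds change, and O4-H4 reaches half of its change at 83% of that stretch. The path has a single stage.

Now we look again at O4 and H4, and at C3 and C9. Once 52% of the stretch of the path in which the bonds change lies behind, the electronic energy at B3LYP-D3(BJ)/def2-SVP in the gas phase has come to 12.3 kcal/mol above the complex of the two partners; C3-O4 measures 2.02 Å (bond order 0.38), C9-O4 measures 1.91 Å (0.45), H4-O7 measures 1.60 Å (0.18), O4-H4 measures 1.03 Å (0.68), O4-O5 measures 1.97 Å (0.33).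

The path goes on beyond the point at 52% of that stretch: the energy there is still 76.1 kcal/mol above the minimum at the product end of the path. The calculation gives a -63.8 kcal/mol reaction energy at B3LYP-D3(BJ)/def2-SVP in the gas phase, in electronic energy, between the minima at the two ends of the path.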